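Study notes on one step, with the groups at the reacting atoms read straight off the drawing: `FC(F)c1cccc[n:2]1.C[C:9](=[O:4])[O:5][OH:6]>>FC(F)c1cccc[n+:2]1[O-:6].C[C:9]([OH:4])=[O:5]`. As drawn, from left to right, this step is an oxidation of a pyridine at nitrogen to its N-oxide by a peracid.

Each side holds two molecules. On the left, the pyridine `FC(F)c1cccc[n:2]1` carries a difluoromethyl group on the ring carbon next to N2, and N2 itself is bonded to two ring carbons and nothing else. The ring has six atoms, five carbons and one nitrogen. The oxidant is peracetic acid, `C[C:9](=[O:4])[O:5][OH:6]`: C9 bears a methyl group, a double bond to O4 and a single bond to O5. O5 is bonded onward to O6, and O6 to H6. On the right stand the N-oxide `[O-:6][n+:2]1ccccc1C(F)F`, with a positive formal charge on N2 and a negative formal charge on O6, and acetic acid `C[C:9](=[O:5])[OH:4]`. N2-O6 and H6-O4 form; O6-O5 and O6-H6 break. O6 passes from O5 to N2, and H6 passes from O6 to O4. C9-O4 drops to a single bond, and O5-C9 rises to a double bond. O5 ends up bonded to C9 alone.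

By reaction energy is meant the difference between the separate, relaxed molecules of the two sides; the geometries come from B3LYP-D3(BJ)/def2-SVP and stay the same at both levels; the comparison is of electronic energies in the gas phase. The reaction energy of this step is -25.1 kcal/mol at B3LYP-D3(BJ)/def2-SVP, -23.2 kcal/mol at B3LYP-D3(BJ)/def2-TZVP: the reaction energy shifts by +1.9 kcal/mol. For this class (58 counted steps), the same change of level shifts the reaction energy by +0.9 kcal/mol in the median, by +0.8 kcal/mol to +1.5 kcal/mol in eight of ten; this step is among those counted and lies over that span. As to a further step of the class, the class's rule gives that step's reaction energy at B3LYP-D3(BJ)/def2-TZVP as the one at B3LYP-D3(BJ)/def2-SVP plus 0.9 kcal/mol, allowing 0.6 kcal/mol, as far as that span reaches from the median; it is the shift's spread that the margin measures: how near either level comes to the true value is another matter. This step by the rule: -25.1 kcal/mol plus 0.9 kcal/mol comes to -24.2 kcal/mol; the value computed at B3LYP-D3(BJ)/def2-TZVP is -23.2 kcal/mol, 1.0 kcal/mol away, outside the margin.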